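`C[CH2:4][OH:9].CC(C)[N:6]=[CH2:1]>>C[CH:4]=[O:9].CC(C)[NH:6][CH3:1]`

`C[CH2:4][OH:9].Fc1ccccc1[N:6]=[CH2:1]>>C[CH:4]=[O:9].Fc1ccccc1[NH:6][CH3:1]`

The pair shown is made of two reactions of a single class: from left to right as drawn, an uncatalysed transfer of two hydrogens from an alcohol to an imine each time.

The single change between the two structures lies on the imine nitrogen N6: the isopropyl member carries an isopropyl group there, the 2-fluorophenyl member a 2-fluorophenyl group. On the left-hand side of each reaction stand the alcohol, whose C4 bears H4 and whose O9 bears H9, and the imine, with C1 doubly bonded to N6. On the right-hand side stand an aldehyde, with C4 doubly bonded to O9, and a secondary amine, in which C1 is a methyl carbon and N6 bears the former H9. In both members, H4-C1 and H9-N6 are the new bonds, while H4-C4 and O9-H9 are gone. C4-O9 rises to a double bond, and C1-N6 drops to a single bond. The changed group stands on N6 on both sides of each reaction, and N6 is itself an atom whose bonds change. In the isopropyl member, N6 is bound to the carbon that bears the two methyl groups. In the 2-fluorophenyl member, N6 is bound to a ring carbon, and the fluorine stands on the ring carbon adjacent to that one.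

The four numbers rest on the structures optimised in the gas phase; only the medium changes; the reaction energies stay electronic and at B3LYP-D3(BJ)/def2-SVP; for both members the reaction energy is taken between the separate, relaxed molecules of the two sides, right-hand side less left-hand side; two reaction energies within 1.0 kcal/mol of each other are too close to call; otherwise the more negative one is named as the lower.

Taken in the gas phase, the reaction energy is -9.2 kcal/mol in the isopropyl member's case and -16.4 kcal/mol in the 2-fluorophenyl member's; the difference comes to 7.2 kcal/mol, and the lower value belongs to the 2-fluorophenyl member.

The isopropyl member has a reaction energy of -8.8 kcal/mol in a conductor-like polarizable continuum model of acetonitrile, the 2-fluorophenyl member one of -16.6 kcal/mol, so that the 2-fluorophenyl member lies 7.8 kcal/mol lower.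

Run the 2-fluorophenyl member's reaction forwards and the isopropyl member's backwards, on paper: the energy of that exchange is the 2-fluorophenyl member's reaction energy less the isopropyl member's.

The isopropyl member's reaction energy shifts by +0.4 kcal/mol between the gas phase and the conductor-like model of acetonitrile; the 2-fluorophenyl member's shifts by -0.2 kcal/mol: the difference goes from -7.2 kcal/mol to -7.8 kcal/mol, a change of 0.6 kcal/mol.

From 123 reactions of this class 133 pairs were formed and counted: the median sizes are 0.6 kcal/mol for the shift of a reaction energy and 0.5 kcal/mol for the change of a difference; in eight pairs out of ten the change stays at 1.0 kcal/mol or less; for the 91 pairs that can be ranked in the gas phase, the ranking in the conductor-like model of acetonitrile is the same in 89, reversed in none and too close to call in 2; this pair was itself counted.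

If a further pair from the class is to be judged, the difference in the gas phase serves as the estimate in the conductor-like model of acetonitrile, to within 1.0 kcal/mol eight times out of ten; of the 91 ranked pairs the ranking survives in 89; for a single reaction energy the median shift is 0.6 kcal/mol, above the difference's 0.5 kcal/mol yet under two times that; what is measured is the change of medium, not the error of the continuum model.

This pair's own difference changes by 0.6 kcal/mol between the two settings, within the rule's 1.0 kcal/mol; and the 2-fluorophenyl member keeps the lower reaction energy from the gas phase to the conductor-like model of acetonitrile.

How often such an estimate holds was counted on some computed cases of the class; for further cases it may hold less often.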